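Question: what happens to the atoms in `[CH2:2]=[NH+:5][CH2-:7].C[C:8](C)=[CH:3]C(F)F>>C[C:8]1(C)[CH2:2][NH:5][CH2:7][C@@H:3]1C(F)F`, and what margin belongs to a further step of its class?

The step drawn here, read from left to right, is a 1,3-dipolar cycloaddition of an azomethine ylide to an alkene.

Answer: The bonds to be made are C2-C8 and C7-C3, both new on the product side. C2-N5 drops to a single bond, and C8-C3 drops to a single bond. The azomethine ylide `[CH2:2]=[NH+:5][CH2-:7]` is a chain of three heavy atoms. C2 is a methylene end, joined by a double bond to N5. N5 carries one hydrogen and the formal positive charge. C7 is the other methylene end, joined to N5 by a single bond, and it carries the formal negative charge. The alkene `C[C:8](C)=[CH:3]C(F)F` has its double bond between C8 and C3. C8 carries two methyl groups, and C3 carries one hydrogen and the difluoromethyl group. The product `C[C:8]1(C)[CH2:2][NH:5][CH2:7][C@@H:3]1C(F)F` is a neutral pyrrolidine, a ring of five atoms running from C8 through C2, N5, C7 and C3 back to C8. In it, N5 is an uncharged amine nitrogen, and C8 is bonded to four carbon atoms: two methyl carbons, C2 and C3. C3 is drawn as a stereocentre.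

Each reaction energy is taken between the separate, relaxed molecules of the two sides; the energies are electronic, in the gas phase; the geometries come from B3LYP-D3(BJ)/def2-SVP and stay the same at both levels. This step's reaction energy is -69.9 kcal/mol at M06-2X/def2-TZVP and -73.0 kcal/mol at ωB97M-V/def2-TZVP, a shift of -3.1 kcal/mol. Over 449 counted steps of this class, the shift has a median of -4.5 kcal/mol, eight of ten from -5.3 kcal/mol to -3.6 kcal/mol; among those counted, this step lies over that span. For a further step in this class, take 4.5 kcal/mol off the value at M06-2X/def2-TZVP, and the result estimates that step's reaction energy at ωB97M-V/def2-TZVP, allowing 0.9 kcal/mol, that span's farthest reach from its median; it is the shift's spread that the margin measures: how near either level comes to the true value is another matter. For this step the rule yields -69.9 kcal/mol less 4.5 kcal/mol, that is -74.4 kcal/mol; the value computed at ωB97M-V/def2-TZVP is -73.0 kcal/mol; the difference, 1.4 kcal/mol, is outside the margin.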